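Look first at the aldehyde `Fc1cc(F)cc(C[CH:3]=[O:1])c1`. Its carbonyl carbon C3 carries a hydrogen and one methylene, and that methylene carries the 3,5-difluorophenyl group. Now take the second aldehyde, `FC(F)C[CH:3]=[O:1]`: the same methylene carries the difluoromethyl group. That is the one change. You can see that the varied group stands on the methylene next to C3, an atom that forms and breaks no bond. Each aldehyde meets the same diene, `C/[CH:4]=[CH:5]/[CH:6]=[CH2:2]`, which has a methyl group on C4.

What has to happen? For the 3,5-difluorophenyl member the reaction as drawn is `C/[CH:4]=[CH:5]/[CH:6]=[CH2:2].Fc1cc(F)cc(C[CH:3]=[O:1])c1>>C[C@H:4]1[CH:5]=[CH:6][CH2:2][C@@H:3](Cc2cc(F)cc(F)c2)[O:1]1`. Two bonds form, C2-C3 and C4-O1, and a ring of six atoms closes. C3-O1, C2-C6 and C4-C5 drop to single bonds and C6-C5 rises to a double bond.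

Which member would you expect to have the lower barrier? The forecaster reasoned that neither group would be conjugated with the carbonyl. The forecaster thought that the two fluorines of the difluoromethyl group would pull electron density out of the carbonyl efficiently. The fluorines on the aryl ring would stand several bonds from the carbonyl, and the forecaster judged their pull at C3 to be weaker. Against this, the flat aryl ring might nestle against the diene and pick up dispersion in the endo geometry. The forecaster concluded that the inductive pull would outweigh this and that the difluoromethyl member would have the lower barrier, and it guessed a definite gap between the two.

Unless something else is named, an energy here is an electronic energy at ωB97M-V/def2-TZVP on geometries from B3LYP-D3(BJ)/def2-SVP in the gas phase and a barrier is counted from the separated molecules. The blind forecast that the difluoromethyl member would have the lower barrier does not hold: the barrier in electronic energy above the separated molecules at ωB97M-V/def2-TZVP//B3LYP-D3(BJ)/def2-SVP in the gas phase for the difluoromethyl member, 21.6 kcal/mol, is higher than that for the 3,5-difluorophenyl member, 19.7 kcal/mol. On the size of the gap, the blind forecast of 1.5 kcal/mol for the gap by which the difluoromethyl member would lie below the other, both barriers taken in electronic energy above the separated molecules at ωB97M-V/def2-TZVP//B3LYP-D3(BJ)/def2-SVP in the gas phase, came out 3.4 kcal/mol too large.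

What, then, does the one change do to the barrier? The barrier in electronic energy above the separated molecules at ωB97M-V/def2-TZVP//B3LYP-D3(BJ)/def2-SVP in the gas phase of the difluoromethyl member lies 1.9 kcal/mol above that of the 3,5-difluorophenyl member.

Now look at each transition state. For the progress of the bonds, bond orders are Wiberg bond orders in the IAO basis, at B3LYP-D3(BJ)/def2-SVP. The varied group stands next to C3. The next bond to ask about is C2-C3, and then its partner C4-O1. How do these two stand in the 3,5-difluorophenyl member? At the transition state of the 3,5-difluorophenyl member, C4-O1 is less advanced than C2-C3. And in the difluoromethyl member? At the transition state of the difluoromethyl member, C2-C3 is further along than C4-O1.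

What about the distances themselves, and how evenly the two bonds change? The two members are about the same in the C2-C3 distance, the C4-O1 distance, the mean share of their change in bond order that the two forming bonds have made and the synchronicity, all at the transition state. Where does each transition state stand on its path? The transition state is central in both members.

Where does the step end? The reaction energy in electronic energy between the separate, relaxed molecules of the two sides at ωB97M-V/def2-TZVP//B3LYP-D3(BJ)/def2-SVP in the gas phase for the difluoromethyl member, -31.6 kcal/mol, is lower than that for the 3,5-difluorophenyl member, -30.5 kcal/mol.

And what do the two barriers look like at the geometry's own level? The barrier in electronic energy above the separated molecules at B3LYP-D3(BJ)/def2-SVP in the gas phase for the difluoromethyl member, 15.5 kcal/mol, is higher than that for the 3,5-difluorophenyl member, 13.1 kcal/mol.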